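In the step `C[S@:3](=O)[O:7][CH2:2][C:9](c1cccnc1)=[CH2:5]>>C[S@@:3](=O)([CH2:5][C:9](c1cccnc1)=[CH2:2])=[O:7]`, which bonds change between which labelled atoms, and what margin does a further step of this class call for? In the reactant, sulfur S3 bears a methyl group, a doubly bonded oxygen and O7, and O7 links S3 to the methylene carbon C2. C2 is joined to C9, which carries a pyridine ring, attached through a ring carbon one atom removed from the ring nitrogen, and a double bond to the terminal methylene carbon C5. The step drawn here, read from left to right, is a [2,3] rearrangement of an allyl sulfinate to an allyl sulfone. One bond forms and one breaks: the new bond C5-S3 forms, and C2-O7 breaks. At the saddle point, the reacting atoms S3, O7, C2, C9 and C5 form a ring of five atoms. In the product, C5-C9 has dropped to a single bond, C9-C2 has risen to a double bond, and O7-S3 has risen to a double bond. S3 now bears the methyl group, two doubly bonded oxygens and C5, while C2 is the terminal methylene carbon. Measured from the reactant at its lowest located minimum, the two barriers share one level, B3LYP-D3(BJ)/def2-SVP in the gas phase, which also gave geometries and harmonic frequencies; in this class one molecule passes through the saddle point. A barrier with zero-point energy is the electronic barrier plus the change in the energy that vibrations retain at absolute zero. This step's barrier goes from 35.7 kcal/mol in electronic energy to 34.4 kcal/mol with zero-point energy: by -1.3 kcal/mol. Counted over 48 of the class's steps, the correction has a median of -1.1 kcal/mol; the middle four fifths reach from -1.4 kcal/mol to -0.9 kcal/mol; the step told here lies inside that range. The rule to carry over: electronic barrier less 1.1 kcal/mol gives the barrier with zero-point energy, within 0.3 kcal/mol for at least four in five counted steps. Here: 35.7 kcal/mol less 1.1 kcal/mol leaves 34.6 kcal/mol, against 34.4 kcal/mol computed: 0.2 kcal/mol apart, inside the margin.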